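`[H]/[N:8]=[NH+:1]\[CH-:5]C.C[C:9]#[CH:3]`

Two bonds have to be made: C5-C3 forms between the carbanion carbon of `[H]/[N:8]=[NH+:1]\[CH-:5]C` and the terminal alkyne carbon of `[CH:3]#[C:9]C`, and N8-C9 forms between the outer nitrogen and the methyl-bearing alkyne carbon. No bond is broken outright. As drawn, C9-C3 drops to a double bond and N1-N8 drops to a single bond. The whole change reads `[H]/[N:8]=[NH+:1]\[CH-:5]C.C[C:9]#[CH:3]>>C[C:9]1=[CH:3][CH:5](C)[NH:1][NH:8]1`, and the product `CC1=CC(C)NN1` is a ring of five atoms holding two neighbouring nitrogen atoms, each with its own hydrogen.

The three-atom chain C5, N1, N8 carries a formal negative charge on C5 and a formal positive charge on N1; the product carries none. At the saddle point the reacting atoms form a ring of five atoms: C5, N1, N8, C9 and C3.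

For someone planning to quote a barrier for this step, the practical questions are these. How high is the climb from the two free molecules? How much does that number move when the same structures are re-evaluated with another method? Which way does each change go?

A word on conventions is needed here: barriers are counted from the separated molecules; unless something else is named they are given in electronic energy, in the gas phase, at B3LYP-D3(BJ)/def2-SVP. The saddle point and the minima on both sides were optimised at B3LYP-D3(BJ)/def2-SVP, and every other level is a single point on those structures.

The shifts come before the barriers. Going through the levels by name, in electronic energy in the gas phase, the change from B3LYP-D3(BJ)/def2-SVP to B3LYP/def2-SVP//B3LYP-D3(BJ)/def2-SVP raises the barrier, counted from the separated molecules, by 6.0 kcal/mol. Next in line, in electronic energy in the gas phase, the change from B3LYP-D3(BJ)/def2-SVP to M06-2X/def2-TZVP//B3LYP-D3(BJ)/def2-SVP raises the barrier, counted from the separated molecules, by 4.4 kcal/mol. For the remaining level, in electronic energy in the gas phase, the change from B3LYP-D3(BJ)/def2-SVP to ωB97M-V/def2-TZVP//B3LYP-D3(BJ)/def2-SVP raises the barrier, counted from the separated molecules, by 3.8 kcal/mol.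

Now the barriers themselves, in the same order. The starting value is a barrier in electronic energy above the separated molecules at B3LYP-D3(BJ)/def2-SVP in the gas phase that comes to 6.7 kcal/mol. The single point that comes next yields a barrier in electronic energy above the separated molecules at B3LYP/def2-SVP//B3LYP-D3(BJ)/def2-SVP in the gas phase that comes to 12.7 kcal/mol. Then the calculation finds a barrier in electronic energy above the separated molecules at M06-2X/def2-TZVP//B3LYP-D3(BJ)/def2-SVP in the gas phase that comes to 11.1 kcal/mol. The list closes with a barrier in electronic energy above the separated molecules at ωB97M-V/def2-TZVP//B3LYP-D3(BJ)/def2-SVP in the gas phase that comes to 10.4 kcal/mol.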